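What barrier does this step between acetic acid and a secondary alcohol have in two kinds of calculation, and what should I allow for on a next step of its kind?

Let us take it from the drawing, which has a carboxyl group on one side and, on the other, a hydroxyl group on a carbon that carries a methyl group: `C[C:1](O)=[O:7].CC[CH:6]([OH:4])[CH3:2]>>CC[CH:6]=[O:4].C[C:1](O)([OH:7])[CH3:2]`.

A carbon-carbon bond forms, a hydrogen-oxygen bond forms, a carbon-carbon bond breaks, a hydrogen-oxygen bond breaks, a carbon-oxygen single bond becomes a double bond and a carbon-oxygen double bond becomes a single bond: this pattern the step shares with the other members of its class, steps that start from two molecules, all from a public data set, all recomputed alike.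

For the class it counts which bonds change and which of them share an atom, nothing else in the molecules; no member has more than 10 non-hydrogen atoms.

Now the atoms one by one. In acetic acid, `C[C:1](=[O:7])O`, the carboxyl carbon C1 bears a methyl group, a hydroxyl group and the carbonyl oxygen O7. In the alcohol, `CC[CH:6]([CH3:2])[OH:4]`, the carbon C6 bears one hydrogen, an ethyl group, the methyl carbon C2 and the oxygen O4, and O4 carries H4. Two bonds break: C2-C6 and H4-O4. Two bonds form: C1-C2 and O7-H4. C6-O4 rises to a double bond, and C1-O7 drops to a single bond. At the saddle point the reacting atoms form a ring of six atoms. One product is propanal, `CC[CH:6]=[O:4]`, where C6 now bears a carbonyl oxygen. The other is the geminal diol `C[C:1]([CH3:2])(O)[OH:7]`, where C1 now bears two methyl groups and two hydroxyl groups.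

On geometries from B3LYP-D3(BJ)/def2-SVP throughout: electronic energies in the gas phase, with barriers from the separated molecules.

The barrier of this step: 69.2 kcal/mol at B3LYP-D3(BJ)/def2-SVP; 79.0 kcal/mol at ωB97M-V/def2-TZVP; the move, +9.8 kcal/mol.

For that change the class's median is +9.9 kcal/mol over 119 steps computed alike; eight of ten lie between +7.4 kcal/mol and +12.7 kcal/mol; this step lies inside that span.

The barrier at ωB97M-V/def2-TZVP of a next step computed alike is estimated by its barrier at B3LYP-D3(BJ)/def2-SVP with the class's median added, give or take 2.8 kcal/mol: of the steps counted, eight of ten or more bear that out.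

For this step the sum of 69.2 kcal/mol and the median is 79.1 kcal/mol; the barrier at ωB97M-V/def2-TZVP is 79.0 kcal/mol, 0.1 kcal/mol away, within the allowance; without the median the distance is 9.8 kcal/mol.

This step belongs to the 119 steps counted.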